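`CC[C:6]#[N+:3][O-:2].CO/[CH:9]=[CH:4]/C=O>>CC[C:6]1=[N:3][O:2][C@H:4](C=O)[C@H:9]1OC`

`CC[C:6]#[N+:3][O-:2].O=C/[CH:4]=[CH:9]/C(F)(F)F>>CC[C:6]1=[N:3][O:2][C@H:4](C=O)[C@H:9]1C(F)(F)F`

Taken from left to right as drawn, the one reaction is a 1,3-dipolar cycloaddition of a nitrile oxide to an alkene and so is the other.

One group separates the two: C9 carries a methoxy group, bonded through its oxygen, in the methoxy member, and a trifluoromethyl group, bonded through its carbon, in the trifluoromethyl member. Each left-hand side holds two molecules. One is the nitrile oxide, identical in both members: an ethyl group on C6, C6 triple-bonded to N3, N3 bonded to O2, with a formal plus charge on N3 and a formal minus charge on O2. The other is the alkene, with its double bond between C9 and C4 and an aldehyde group on C4. Each right-hand side is one molecule with a five-membered ring running C6, N3, O2, C4, C9. Two bonds form, C6-C9 and O2-C4, and they close that ring. C9-C4 drops to a single bond. C6-N3, triple on the left, is a double bond on the right. Both formal charges are gone. The changed group stands directly on C9, an atom whose bonds change: an alkene carbon on the left, a ring carbon bonded to C6 and C4 on the right.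

Gas phase and electronic energy are common to the four reaction energies; either member's reaction energy is a difference between the separate, relaxed molecules of the two sides: right-hand side less left-hand side; two reaction energies within 1.0 kcal/mol of each other are too close to call; otherwise the more negative one is named as the lower; the four numbers rest on the structures optimised at B3LYP-D3(BJ)/def2-SVP.

At B3LYP-D3(BJ)/def2-SVP, -29.6 kcal/mol is computed as the reaction energy of the methoxy member, -42.8 kcal/mol as that of the trifluoromethyl member; the difference comes to 13.2 kcal/mol, and the lower value belongs to the trifluoromethyl member.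

At B3LYP-D3(BJ)/def2-TZVP the methoxy member shows a reaction energy of -24.6 kcal/mol, the trifluoromethyl member one of -36.3 kcal/mol; the two differ by 11.7 kcal/mol, with the trifluoromethyl member the lower.

Run the trifluoromethyl member's reaction forwards and the methoxy member's backwards, on paper: the energy of that exchange is the trifluoromethyl member's reaction energy less the methoxy member's.

Between B3LYP-D3(BJ)/def2-SVP and B3LYP-D3(BJ)/def2-TZVP the shifts in reaction energy are +5.0 kcal/mol for the methoxy member, +6.5 kcal/mol for the trifluoromethyl member; the difference reads -13.2 kcal/mol at B3LYP-D3(BJ)/def2-SVP and -11.7 kcal/mol at B3LYP-D3(BJ)/def2-TZVP and so changes by 1.5 kcal/mol.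

For this class the count runs over 865 pairs, which draw on 961 reactions: the median sizes are 4.4 kcal/mol for the shift of a reaction energy and 0.5 kcal/mol for the change of a difference; in eight pairs out of ten the change stays at 0.9 kcal/mol or less; for the 624 pairs that can be ranked at B3LYP-D3(BJ)/def2-SVP, the ranking at B3LYP-D3(BJ)/def2-TZVP is the same in 541, reversed in none and too close to call in 83; that count includes this pair.

Looking ahead to the next pair of this class, take the difference as it stands at B3LYP-D3(BJ)/def2-SVP and use that value at B3LYP-D3(BJ)/def2-TZVP: eight pairs out of ten stay within 0.9 kcal/mol; the ranking is kept in 541 of 624 ranked pairs; for a single reaction energy the median shift is 4.4 kcal/mol, two times the difference's 0.5 kcal/mol or more; the 0.9 kcal/mol reflects how the differences scatter, not how accurate either level is.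

This pair: a change of 1.5 kcal/mol in the difference, outside the 0.9 kcal/mol that covers eight pairs in ten; the trifluoromethyl member stays the lower member, at B3LYP-D3(BJ)/def2-SVP and at B3LYP-D3(BJ)/def2-TZVP.

How often such an estimate holds was counted on some computed cases of the class; for further cases it may hold less often.

B3LYP-D3(BJ)/def2-TZVP puts the reaction energies too high: on the same geometries ωB97M-V/def2-TZVP gives -37.2 kcal/mol for the methoxy member and -48.6 kcal/mol for the trifluoromethyl member.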